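Seeing `CC(C)/[CH:5]=[S+:7]/[O-:9].C/[CH:3]=[CH:2]\OC(F)(F)F>>CC(C)[C@H:5]1[S:7][O:9][C@H:2](OC(F)(F)F)[C@@H:3]1C`, the forecaster thought of a three-atom dipole spanning C5, S7 and O9 that would meet the two alkene carbons C2 and C3. The step drawn here, read from left to right, is a 1,3-dipolar cycloaddition of a sulfine (a thiocarbonyl oxide) to an alkene. Partner A is `CC(C)/[CH:5]=[S+:7]/[O-:9]`, which bears C5, S7 and O9, and partner B is `C/[CH:3]=[CH:2]\OC(F)(F)F`, which bears C2 and C3.

In the drawing, C5 bears the isopropyl group and is doubly bonded to S7, and S7 carries O9 with its negative charge. C2 and C3 are joined by a double bond; C2 bears the trifluoromethoxy group and C3 bears the methyl group. The new bonds are C5-C3 and O9-C2, and they close a five-membered ring in which S7 is bonded to C5 and O9, O9 to C2, and C2 to C3. C5-S7 and C3-C2, both drawn double, drop to single bonds in the product.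

The forecaster reasoned that C3 would be the nucleophilic end of the alkene and that C5 would be the electrophilic end of the dipole. It thought the trifluoromethoxy group would be a weak donor because its fluorines would pull density away from the oxygen. The methyl group on C3 should add a little donation. The alkene should then be only mildly activated, and the barrier should stand somewhat above that of a strongly activated alkene. The forecaster expected C5-C3 to carry the main orbital interaction and to be the shorter forming bond at the transition state. It expected O9-C2 to stay longer because C2 would be less able to build positive charge with the trifluoromethoxy group on it. The forecaster pictured a central transition state, and it expected nothing to force the geometry toward either end of the path. From these thoughts it guessed one figure for the barrier and one for each forming bond.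

Turning to the calculation, the free molecules come first, each with its frontier orbitals. Partner A has the HOMO of partner A at -6.6 eV at B3LYP-D3(BJ)/def2-SVP and the LUMO of partner A at -1.9 eV at B3LYP-D3(BJ)/def2-SVP. Partner B has the HOMO of partner B at -7.0 eV at B3LYP-D3(BJ)/def2-SVP and the LUMO of partner B at 0.2 eV at B3LYP-D3(BJ)/def2-SVP. Across the two molecules, the gap from the HOMO of partner A to the LUMO of partner B at B3LYP-D3(BJ)/def2-SVP, 6.8 eV, is larger than the gap from the HOMO of partner B to the LUMO of partner A at B3LYP-D3(BJ)/def2-SVP, 5.1 eV.

The next question concerns energy. As the convention for this discussion, barriers are counted from the complex of the two partners; unless something else is named they are given in electronic energy, in the gas phase, at ωB97M-V/def2-TZVP//B3LYP-D3(BJ)/def2-SVP. The cost of the climb divides into the reshaping of each partner and the contact between them: the 14.3 kcal/mol of electronic energy to distort partner A, the 10.1 kcal/mol of electronic energy to distort partner B and the electronic interaction energy of -15.1 kcal/mol between them add up to the barrier of 9.3 kcal/mol in electronic energy above the separated molecules at B3LYP-D3(BJ)/def2-SVP in the gas phase. Of the two reshaping costs, the electronic distortion energy of partner A at B3LYP-D3(BJ)/def2-SVP in the gas phase, 14.3 kcal/mol, is larger than that of partner B, 10.1 kcal/mol. How high is the step from the complex? The calculation arrives at a barrier in electronic energy above the complex of the two partners at ωB97M-V/def2-TZVP//B3LYP-D3(BJ)/def2-SVP in the gas phase that comes to 25.3 kcal/mol. The blind forecast of 18.0 kcal/mol for the barrier in electronic energy above the complex of the two partners at ωB97M-V/def2-TZVP//B3LYP-D3(BJ)/def2-SVP in the gas phase came out 7.3 kcal/mol too low. The whole step comes with a reaction energy in electronic energy between the minima at the two ends of the path at ωB97M-V/def2-TZVP//B3LYP-D3(BJ)/def2-SVP in the gas phase that comes to -36.7 kcal/mol.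

How long are the forming bonds when the energy peaks? The optimised structure has C5-C3 measuring 2.21 Å at the transition state. The forecast of 2.20 Å for C5-C3 came out 0.01 Å too short, which counts as a hit. For the second new bond, the geometry shows O9-C2 measuring 2.19 Å. The forecast of 2.50 Å for O9-C2 came out 0.31 Å too long. The closed ring has C5-C3 measuring 1.54 Å at the product end of the path and O9-C2 measuring 1.38 Å.

The next matter is the bonding and the charge within this structure. For these quantities, the bond orders are of Wiberg's kind, in the IAO basis and the charges are IAO charges, at B3LYP-D3(BJ)/def2-SVP. Along the path the bonds change in one stage. The bond order of C5-C3 at the transition state, 0.39, is larger than that of O9-C2, 0.29. Inside the two partners, the same structure has a bond order of 1.31 for C5-S7 at the transition state, a bond order of 1.46 for C3-C2 and a bond order of 1.13 for S7-O9. Charge moves between the molecules as well: partner A has taken up 0.11 e of charge at the transition state, and partner B has given up 0.11 e of charge at the transition state. Partner A shows -0.36 e on C5 at the reactant end of the path and then -0.27 e on C5 at the transition state. Its oxygen shows -0.80 e on O9 at the reactant end of the path and then -0.74 e on O9 at the transition state.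

One question remains: how far along the path do the forming bonds stand? C5-C3 has made 39% of its change in bond order, and O9-C2 has made 27% of its change in bond order. On average the two forming bonds stand at 33% of their change in bond order, with a synchronicity of 0.81 at the transition state. The blind forecast that the transition state would be central does not hold: this is an early transition state.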